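`C[C:2](=O)/[C:1](N)=[CH:4]\[C:8](N)=O`

What sits on the reacting carbons? C1 carries an amino group and is bonded to C2, the carbonyl carbon of an acetyl group, which bears a methyl group and its oxygen. C4 carries one hydrogen and is bonded to C8, the carbonyl carbon of an amide group, which bears its nitrogen and its oxygen. C1 and C4 share a double bond, drawn with C2 and C8 on the same side of it.

What is the reaction as drawn? It is `C[C:2](=O)/[C:1](N)=[CH:4]\[C:8](N)=O>>C[C:2](=O)[C:8](N)=O.N[C:1]#[CH:4]`.

By its class are meant the steps of two public data sets, computed anew, that share its pattern of bonds formed, broken and changed in order between the same elements.

What goes in and what comes out? One molecule goes in, a chain of five carbons that ends in the methyl group at one end and the amide group at the other. Two molecules come out, one of three carbons and one of two.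

Which bonds change? C8-C2 forms, a new bond between two carbonyl carbons that stand apart in the reactant, with C1 and C4 between them. C8-C4 breaks. C2-C1 breaks. C1-C4 rises to a triple bond.

What stays in place? None of the bonds to hydrogen changes, and each nitrogen, each oxygen and the methyl group remain on the carbon that bears them in the reactant.

What does the new pair look like? The three-carbon product has its two carbonyl groups side by side, and the two-carbon product is an alkyne with an amino group on C1 and a hydrogen on C4.

How are the reacting atoms arranged at the saddle point? C1, C2, C8 and C4 form a ring of four atoms.

Barriers from the minimum at the reactant end of the path, in electronic energy, in the gas phase, on geometries optimised at B3LYP-D3(BJ)/def2-SVP.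

+0.5 kcal/mol: by so much this step's barrier moves from M06-2X/def2-TZVP, 99.1 kcal/mol, to ωB97M-V/def2-TZVP, 99.6 kcal/mol.

The class's own record, 64 steps computed alike: a median move of -0.1 kcal/mol, eight of ten from -2.3 kcal/mol to +1.7 kcal/mol: this step lies inside that span.

A small median move, -0.1 kcal/mol: what counts on a next step of this class computed alike is the allowance, 2.2 kcal/mol around the barrier at M06-2X/def2-TZVP with the median added: it held in eight of ten or more of these steps.

This step's own sum, 99.0 kcal/mol, misses its barrier at ωB97M-V/def2-TZVP by 0.6 kcal/mol: within the allowance; without the median added the miss is 0.5 kcal/mol; this step is one of the 64 steps counted.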